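Study notes on one step: `Fc1ccc([N:4]=[N+:7]=[N-:8])cc1.C[C:6]1=[C:2](C)C(=O)OC1=O>>C[C@:6]12C(=O)OC(=O)[C@@:2]1(C)[N:8]=[N:7][N:4]2c1ccc(F)cc1`.

At first sight the forecaster reasoned that the alkene would be strongly electron-poor because both of its carbons carried carbonyl groups of the anhydride. As drawn, from left to right, this step is a 1,3-dipolar cycloaddition of an azide to an alkene. Partner A is `[N-:8]=[N+:7]=[N:4]c1ccc(F)cc1`, which bears N4, N7 and N8, and partner B is `C[C:6]1=[C:2](C)C(=O)OC1=O`, which bears C2 and C6.

Reading the drawing: C6 and C2 are the two alkene carbons, each with one methyl group and one ring carbonyl. The anhydride ring has five members. N4 carries the fluorophenyl ring, N7 is the central nitrogen of the azide and N8 is its terminal nitrogen. Two bonds form, N4-C6 and N8-C2. C6-C2 drops to a single bond, and so does N4-N7. The product has a new five-membered ring fused to the anhydride ring at the old alkene carbons.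

Now the rest of the forecast. The forecaster reasoned that the filled azide orbital meeting the empty alkene orbital would be the interaction that mattered. It argued, mistakenly, that N8 would be the more nucleophilic end of the azide and that N4 would be the electrophilic end; in an azide the substituted nitrogen, here N4, is the nucleophilic end and the terminal nitrogen is the electrophilic one. The forecaster assumed that the alkene would be symmetric enough to leave any imbalance to the azide alone. It concluded that N8-C2 should be the shorter contact at the transition state and that N4-C6 should be the longer one.

The forecaster reasoned that a tetrasubstituted alkene would cost more than a simple terminal one because both carbons that must pyramidalise bore methyl groups. It thought that the rigid anhydride ring would add to that cost. It expected the joining of two molecules into one adduct to add a further price in free energy. It expected these costs to make up its barrier above the complex. The forecaster reasoned that strong new bonds replacing weaker pi bonds should make the reaction strongly exergonic and that the transition state should then not be late. It concluded that the transition state would be central.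

Now the calculation. Here the level is ωB97M-V/def2-TZVP//B3LYP-D3(BJ)/def2-SVP in the gas phase, energies are told in free energy (harmonic, 1 M) and a barrier is measured from the complex of the two partners, save where something else is named. By bond order is meant the Wiberg bond order in the IAO basis, by charge the IAO charge, at B3LYP-D3(BJ)/def2-SVP.

What kind of point is the saddle? The optimised structure has a single imaginary frequency of 374i cm-1, and the path runs in one stage. N4-C6 makes up 40% of the stretching of the two forming bonds in the imaginary mode, and N8-C2 makes up 60% of the stretching of the two forming bonds in the imaginary mode.

Next, the two contacts one by one. The nitrogen on the aryl ring reaches its carbon with N4-C6 measuring 2.10 Å at the transition state; the forecast of 2.35 Å for N4-C6 proved 0.25 Å too long. The terminal nitrogen meets its carbon with N8-C2 measuring 2.06 Å; the forecast of 2.10 Å for N8-C2 proved 0.04 Å too long, which counts as a hit. For scale, the closed ring ends up with N4-C6 measuring 1.48 Å at the product end of the path and N8-C2 measuring 1.50 Å.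

How far have the bonds come by then? At the saddle point the new contacts carry an N4-C6 bond order of 0.34 at the transition state and an N8-C2 bond order of 0.40. The old framework still shows an N4-N7 bond order of 1.38, a C6-C2 bond order of 1.34 and an N8-N7 bond order of 2.06. N4-C6 stands at 37% of its change in bond order, and N8-C2 stands at 42% of its change in bond order. The two forming bonds have made 39% of their change in bond order on average, and the structure has a synchronicity of 0.94 at the transition state. The blind forecast that the transition state would be central does not hold: the saddle point is early.

That leaves the orbitals and the energy. On the frontier orbitals, the gap from the HOMO of partner B to the LUMO of partner A at B3LYP-D3(BJ)/def2-SVP, 6.8 eV, is larger than the gap from the HOMO of partner A to the LUMO of partner B at B3LYP-D3(BJ)/def2-SVP, 3.6 eV. For the step as a whole I note a -6.6 kcal/mol reaction energy between the minima at the two ends of the path, in free energy (harmonic, 1 M) at ωB97M-V/def2-TZVP//B3LYP-D3(BJ)/def2-SVP in the gas phase.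

What does it cost to reach the saddle geometry? The bill starts with 24.5 kcal/mol of electronic energy to distort partner A into its transition-state shape at B3LYP-D3(BJ)/def2-SVP in the gas phase. Beside it stands 11.8 kcal/mol of electronic energy to distort partner B into its transition-state shape at B3LYP-D3(BJ)/def2-SVP in the gas phase. Against those two comes an electronic interaction energy of -23.8 kcal/mol between the two distorted partners at the transition state at B3LYP-D3(BJ)/def2-SVP in the gas phase. The 24.5 kcal/mol of electronic energy to distort partner A, the 11.8 kcal/mol of electronic energy to distort partner B and the electronic interaction energy of -23.8 kcal/mol between them add up to the barrier of 12.5 kcal/mol in electronic energy above the separated molecules at B3LYP-D3(BJ)/def2-SVP in the gas phase.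

The height I want to remember is a 29.6 kcal/mol barrier above the complex of the two partners, in free energy (harmonic, 1 M) at ωB97M-V/def2-TZVP//B3LYP-D3(BJ)/def2-SVP in the gas phase. The blind forecast of 30.0 kcal/mol for the barrier in free energy (harmonic, 1 M) above the complex of the two partners at ωB97M-V/def2-TZVP//B3LYP-D3(BJ)/def2-SVP in the gas phase proved 0.4 kcal/mol too high, which counts as a hit.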